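`[C:7]([N:5]1[CH2:9][CH2:8][N:10]([C:4](=[O:3])NO)[CH2:2][CH2:1]1)(N/N=C/c1c(O)cccc1)=[S:6]`

This case holds a piperazine ring and a benzene ring bearing a hydroxyl group, and a single chain joins them: from ring nitrogen N5 it passes through the thiocarbonyl carbon C7, then through a hydrazone unit, and reaches the benzene ring at the carbon beside the one holding the hydroxyl group. The structure is `[C:7]([N:5]1[CH2:9][CH2:8][N:10]([C:4](=[O:3])NO)[CH2:2][CH2:1]1)(N/N=C/c1c(O)cccc1)=[S:6]`. Across the piperazine ring, N10 carries an N-hydroxycarboxamide group through C4, whose carbonyl oxygen is O3.

Both geometries and energies are those of OrbMol v2 (a neural network potential).

The moving part is the chain C8-C9-N5-C1-C2-N10, which runs around the ring and takes in both ring nitrogens, with N5 between C1 and C9 and N10 between C2 and C8.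

The motion is a piperazine ring passing out of its chair.

Beside this moving part sit the substituents on the ring nitrogens. The thiocarbonyl unit on N5 holds S6 on C7 and leads out to the long hydrazone arm, while the N-hydroxycarboxamide unit on N10 holds O3 on C4. The four ring carbons C1, C2, C8 and C9 are methylene groups and carry nothing else.

The drawing leaves several matters open. What does the ring become by the end of this step? How much pucker does it carry at the top of the climb? Does the N-hydroxycarboxamide unit turn about C4-N10 there? How far does the thiocarbonyl unit tilt about N5-C7? And what energy separates the saddle point from both ends?

A chair stands at the start and a boat-like form at the end. At the saddle point the total pucker of the ring comes to 0.56 Å; it is 0.55 Å in the chair and 0.73 Å in the boat-like form.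

The potential was fitted to ωB97M-V with def2-TZVPD.

The twist about C4-N10 (zero when flat) measures about 5° in the transition structure. The tilt about N5-C7, counted from flat, is about 30° in the transition structure.

The measure is gas-phase electronic energy, from the starting minimum, where nothing else is named.

The step demands a climb of 6.0 kcal/mol in electronic energy to the saddle point, and the same passage carries a barrier of 6.3 kcal/mol in free energy at 298 K, Grimme's treatment of low modes.

The barrier belongs to a single initial conformer.

The end lies 1.3 kcal/mol above the start in electronic energy. In free energy at 298 K, end minus start is 1.5 kcal/mol. The boat-like form then faces a return barrier of 4.7 kcal/mol in electronic energy.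

The step ends before the inverted chair, which was not computed.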